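A: The step runs like this: `[RhH:5]<-1(<-[CH2:1]=[CH:4]1C[C@H](C[C@@H]1[C@@]2(C)CCCC(C)([C@@H]2CC=C1C)C)O)(<-[C-]#[O+])(<-[C-:3]#[O+])<-[P](C(C)(C)C)(C(C)(C)C)C(C)(C)C>>[Rh:5](<-[P](C(C)(C)C)(C(C)(C)C)C(C)(C)C)([C@@H:4](C[C@@H](O)C[C@H]1C(C)=CC[C@H]2C(CCC[C@]12C)(C)C)[CH3:1])(<-[C-]#[O+])<-[C-:3]#[O+]` In the drawing C1-H5 forms while Rh5-H5 and Rh5-C1 break.

B: The step is a hydride shift from rhodium to the end carbon of a bound alkene.

A: What sits on the metal?

B: At the start Rh5 carries tri-tert-butylphosphine and two carbon monoxide ligands. H5 and the side-on alkene, C1 with C4, complete the set, and C4 carries the ring system. At the start the alkene lies across the line from Rh5 to H5, so its turn is part of the climb.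

A: Where do the calculated values come from?

B: A neural network potential named OrbMol v2 gave both energies and geometries.

A: Before those values, retell the blind forecast.

B: The forecaster saw the drawing, the kind of step and a note on the starting form, and no number. It counted the turn of the alkene as a real cost, made worse by the very bulky phosphine and the large branched substituent. It then let H5 migrate to C1 while C4 stayed on rhodium, which placed the ring-bearing carbon directly on a crowded metal and pushed the saddle point up. Against that, it judged the alkene weakly held at the start, and it expected crowding to ease as the alkyl formed and the metal lost a ligand. It began from the easy hydride migration it associated with rhodium, added the turn and the branching penalty, and subtracted something for the strained start. It pictured an early transfer assisted by the metal, with Rh5-H5 stretched only a little and C1-H5 still long.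

A: And the calculation?

B: OrbMol v2 approximates ωB97M-V/def2-TZVPD, and a small network trained at that level on similar steps corrected the electronic energies.

A: What serves as the reference?

B: Counting starts at the starting form, in gas-phase electronic energy. The computation gives a climb of 15.2 kcal/mol to the saddle point. A single starting conformer lies behind the barrier. The end minus the start comes to 0.1 kcal/mol, and the two count as level. For the barrier the guess was 12.5 kcal/mol, 2.7 kcal/mol too low.

A: Which carbon stays on the metal?

B: C4 stays on Rh5, and C1 ends as a methyl group. At the transition state Rh5-C4 comes to 2.19 Å. Rh5-C1 is 2.27 Å at the saddle. C4-C1 stands at 1.42 Å at the saddle, against 1.39 Å at the start and 1.53 Å at the end.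

A: And the moving hydrogen?

B: Rh5-H5 is 1.54 Å at the start and 1.61 Å at the saddle. On Rh5-H5 in the transition structure the forecaster said 1.66 Å, which is 0.05 Å too long. C1-H5 goes from 1.53 Å in the transition structure to 1.09 Å at the end. The guess of 1.72 Å for C1-H5 in the transition structure ended up 0.19 Å too long. At the transition state the angle Rh5-H5-C1 comes to 93°. Rh5-C3 runs from 1.92 Å at the start to 1.97 Å at the saddle.

A: What stays outside these values?

B: Electronic energies hold no zero-point energy, and a hydrogen moves in this step. Forms with the ligands rearranged were not computed.

A: And the wider cycle?

B: Just this step of the cycle was computed.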